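The bonds to make and break are all labelled in the reaction as drawn: `C[C:7](=[O:9])[C:2](C(F)(F)F)=[C:8]=[O:6].CS(=O)(=O)/[N:3]=[CH:10]/C>>CS(=O)(=O)[N:3]1[C:8](=[O:6])[C:2](C(F)(F)F)=[C:7](C)[O:9][C@@H:10]1C`. The step drawn here, read from left to right, is a [4+2] cycloaddition of an alpha-oxoketene with an imine to a 2,3-dihydro-1,3-oxazin-4-one.

Two new bonds stand on the product side, O9-C10 and C8-N3. Every atom of both reactants stands in the one product. Three double bonds are gone: O9-C7 drops to a single bond, C10-N3 drops to a single bond, and C2-C8 drops to a single bond, while C7-C2 rises to a double bond.

The left-hand molecule is a ketene: C8 carries O6 and is doubly bonded to C2. C2 also bears a trifluoromethyl group and an acetyl group, whose carbonyl carbon is C7, with O9 as its oxygen and a methyl group on it. The right-hand molecule is an imine, drawn as the E isomer, with a methanesulfonyl group on N3 and a hydrogen and a methyl group on C10.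

The product is a single molecule with a six-membered ring. Its ring runs N3, C8, C2, C7, O9, C10 and back to N3. N3 is bonded to C8, C10 and the sulfur of its sulfonyl group. C8 is a ring carbonyl carbon between N3 and C2. C2 and C7 are the two ring alkene carbons, and C7 carries O9 and its methyl group. C10 lies between O9 and N3 and is a stereocentre, drawn as one configuration.

By reaction energy is meant the difference between the separate, relaxed molecules of the two sides; one set of geometries, optimised at B3LYP-D3(BJ)/def2-SVP, serves both levels; the energies are electronic, in the gas phase. For this step the calculation gives a reaction energy of -39.0 kcal/mol at B3LYP-D3(BJ)/def2-SVP and of -33.0 kcal/mol at ωB97M-V/def2-TZVP; the shift is +6.0 kcal/mol. Among the 40 steps counted for this class, the shift has a median of +5.5 kcal/mol, eight of ten from +2.3 kcal/mol to +6.3 kcal/mol; this step, one of those counted, lies inside that span. On a further step of the class, the reaction energy at ωB97M-V/def2-TZVP is estimated as the one at B3LYP-D3(BJ)/def2-SVP plus 5.5 kcal/mol, usually to within 3.2 kcal/mol (how far the span above reaches from its median); the margin is on the shift between the two levels alone, not on how accurate either level is. On this step: -39.0 kcal/mol plus 5.5 kcal/mol gives -33.5 kcal/mol; at ωB97M-V/def2-TZVP the calculation gives -33.0 kcal/mol, 0.5 kcal/mol away, inside the margin.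

How often such an estimate holds was counted on some computed cases of the class; for further cases it may hold less often.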